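What the forecaster could see in this case were the two drawn structures and the list of bonds that change; what it could not see was any computed length, bond order or energy. The step as drawn is `Oc1c(ccc(/C=C\c2c([c:4]([O:3][C:5](C)([CH:2]=[CH2:9])C)[cH:1][c:8]3OC(C)(CCc23)C)CC=C(C)C)c1)OC>>CC(=CCC1=C(/C=C\c2ccc(OC)c(O)c2)C2=[C:8](OC(CC2)(C)C)[C@@H:1]([CH2:9][CH:2]=[C:5](C)C)[C:4]1=[O:3])C`. The drawing shows the Claisen rearrangement of an allyl aryl ether. In the reactant, O3 links the ring carbon C4 to C5, a carbon that bears two methyl groups and the vinyl group made up of C2 and C9. The ring carbon C1 carries a hydrogen and stands between C4 and C8. In the product, C9 is bonded to C1, and O3 sits on C4 as a carbonyl oxygen. As drawn, C9-C1 forms and C5-O3 breaks. O3-C4 rises to a double bond, C2-C5 becomes double, and C9-C2 becomes a single bond.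

The forecaster reasoned that the two methyl groups on C5 would weaken the carbon-oxygen bond and stabilise a partial positive charge on the allyl fragment. It judged C1 to be strongly nucleophilic and able to donate into that fragment. The forecaster expected the neighbouring prenyl group to push the tertiary alkyl group toward C1 and to lower the barrier further. The forecaster reasoned that these effects should bring the barrier beneath that of a plain allyl aryl ether. The forecaster guessed a length at the transition state for each of C5-O3 and C9-C1.

Behind the coordinates and energies stands OrbMol v2 (a neural network potential). The zero is the reactant-side minimum, in gas-phase electronic energy, where nothing else is named. A comparison of the two drawn sides yields a reaction energy that comes to 2.3 kcal/mol from one end of the path to the other. The step itself carries a 32.2 kcal/mol barrier; the blind guess of 28.0 kcal/mol for the barrier lies 4.2 kcal/mol under the calculated value. The path was traced from one starting conformer.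

The geometry of the saddle point comes next. Bond orders are Wiberg values, computed with GFN2-xTB. Within the ring, the computation yields C4-C1 with a bond order of 1.20 in the transition structure and C1-C8 with a bond order of 1.22. Between the ring and the oxygen stands O3-C4 with a bond order of 1.42. The allyl chain has C2-C5 with a bond order of 1.39 and C9-C2 with a bond order of 1.50.

The two bonds drawn as forming and breaking remain. The new bond shows C9-C1 with a bond order of 0.34. The optimised structure has C9-C1 of length 2.17 Å at the saddle; the guess of 2.50 Å for C9-C1 is 0.33 Å longer than the calculated value. For comparison, the computed product has C9-C1 of length 1.56 Å at the product end.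

The bond that breaks appears in the computed reactant as C5-O3 at 1.45 Å at the reactant end. The saddle point has C5-O3 with a bond order of 0.29 at the saddle point. Its geometry gives C5-O3 measuring 2.10 Å at the saddle; the guess of 2.40 Å for C5-O3 is 0.30 Å longer than the calculated value. The potential was built to copy ωB97M-V/def2-TZVPD. To match DFT on similar steps, the energy of the saddle point was lowered by three tenths of a kcal/mol.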